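What do people mean by "the barrier" of this step, when I keep finding several different numbers for one saddle point?

Let us start with the bonds, because every number belongs to them. Two bonds have to be made in `C/[CH:8]=[N+:6](/C)[O-:1].C1CC1[C:9]#[CH:5]>>C[C@H:8]1[N:6](C)[O:1][C:9](C2CC2)=[CH:5]1`: C8-C5 and O1-C9. Neither partner loses an atom. C8-N6 drops to a single bond, and the triple bond between C5 and C9 stands as a double bond in the product. C8 and N6 each carry a methyl group, and C9 carries the cyclopropyl ring. In the product `C[C@@H:8]1[CH:5]=[C:9](C2CC2)[O:1][N:6]1C`, the atoms C8, N6, O1, C9 and C5 make a ring of five.

As drawn, from left to right, this step is a 1,3-dipolar cycloaddition of a nitrone to an alkyne.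

Three questions are open. From where do we count the energy of the saddle point? How far does the number move when the method changes on the same structures? What does a surrounding medium do to it?

Unless something else is named, barriers are counted from the separated molecules and given in electronic energy, in the gas phase, at ωB97M-V/def2-TZVP//B3LYP-D3(BJ)/def2-SVP. On that convention the step has a barrier that comes to 14.6 kcal/mol above the separated molecules, in electronic energy at ωB97M-V/def2-TZVP//B3LYP-D3(BJ)/def2-SVP in the gas phase.

Now the starting point. The two partners can also sit together in a complex, and that minimum at the reactant end of the path is a starting point of its own. Counted from there, the step has a barrier that comes to 20.5 kcal/mol above the complex of the two partners, in electronic energy at ωB97M-V/def2-TZVP//B3LYP-D3(BJ)/def2-SVP in the gas phase. How far apart do the two zeros lie? Counted from the complex of the two partners the barrier in electronic energy at B3LYP-D3(BJ)/def2-SVP in the gas phase is 8.3 kcal/mol higher than counted from the separated molecules. One caution: in a basis of this size each partner borrows the other's basis functions once the two are close, which lowers the complex and the transition state by a few kcal/mol against the separated molecules (basis-set superposition).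

Now hold the structures still and change only the method. Level after level on the same structures (the saddle point and the minima on both sides, from B3LYP-D3(BJ)/def2-SVP), the barrier in electronic energy above the separated molecules in the gas phase reads 9.7 kcal/mol at B3LYP-D3(BJ)/def2-SVP, 14.5 kcal/mol at B3LYP-D3(BJ)/def2-TZVP, 12.5 kcal/mol at PBE0-D3(BJ)/def2-TZVP, 17.1 kcal/mol at ωB97X-D/def2-TZVP and 14.6 kcal/mol at ωB97M-V/def2-TZVP. Each of these can also be set against the level that produced the geometry. Taking the three shifts in turn, in electronic energy in the gas phase, the change from B3LYP-D3(BJ)/def2-SVP to B3LYP-D3(BJ)/def2-TZVP//B3LYP-D3(BJ)/def2-SVP raises the barrier, counted from the separated molecules, by 4.8 kcal/mol. Next, in electronic energy in the gas phase, the change from B3LYP-D3(BJ)/def2-SVP to PBE0-D3(BJ)/def2-TZVP//B3LYP-D3(BJ)/def2-SVP raises the barrier, counted from the separated molecules, by 2.8 kcal/mol. Then, in electronic energy in the gas phase, the change from B3LYP-D3(BJ)/def2-SVP to ωB97X-D/def2-TZVP//B3LYP-D3(BJ)/def2-SVP raises the barrier, counted from the separated molecules, by 7.4 kcal/mol.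

Last comes the medium, on the same structures again. For one solvent, going from the gas phase to a conductor-like polarizable continuum model of acetonitrile at B3LYP-D3(BJ)/def2-SVP, in electronic energy, raises the barrier, counted from the separated molecules, by 4.1 kcal/mol, and going from the gas phase to the SMD (solvation model based on density) continuum model of acetonitrile at B3LYP-D3(BJ)/def2-SVP, in electronic energy, raises the barrier, counted from the separated molecules, by 3.6 kcal/mol. For the other, going from the gas phase to a conductor-like polarizable continuum model of toluene at B3LYP-D3(BJ)/def2-SVP, in electronic energy, raises the barrier, counted from the separated molecules, by 2.3 kcal/mol, and going from the gas phase to the SMD (solvation model based on density) continuum model of toluene at B3LYP-D3(BJ)/def2-SVP, in electronic energy, raises the barrier, counted from the separated molecules, by 2.3 kcal/mol.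

So much for the saddle point; what remains is where the path ends. The step has a -43.4 kcal/mol reaction energy between the minima at the two ends of the path, in electronic energy at ωB97M-V/def2-TZVP//B3LYP-D3(BJ)/def2-SVP in the gas phase. The same two minima show a -40.0 kcal/mol reaction energy between the minima at the two ends of the path, in electronic energy at B3LYP-D3(BJ)/def2-SVP in the gas phase.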